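In `CC[CH:9]=[C:3]=O.CC[CH:8]=[C:7]=O>>CC[C@H:9]1[C:3](=O)[C@H:8](CC)[C:7]1=O`, each molecule carries an ethyl group and a hydrogen on its outer carbon, C9 in one and C8 in the other, and that carbon stands next to a central carbon, C3 or C7, that bears oxygen alone. The step drawn here, read from left to right, is a [2+2] cycloaddition of two ketenes to a cyclobutane-1,3-dione. Both reactants are one and the same compound, `CCC=C=O`, and the labels alone tell them apart. In each, a double bond links the outer carbon to the central carbon, and a second double bond links the central carbon to oxygen. Two bonds form, each between the outer carbon of one molecule and the central carbon of the other: C9-C7 and C3-C8. C9-C3 drops to a single bond, and C8-C7 drops to a single bond. The four carbons make up the new four-membered ring of `CC[C@H:9]1[C:3](=O)[C@H:8](CC)[C:7]1=O`, where C9 and C8 are stereocentres, each with its ethyl group and hydrogen, and C3 and C7 are ring carbonyl carbons. Gas phase, electronic energies, barriers from the separated molecules; the geometries come from B3LYP-D3(BJ)/def2-SVP. This step's barrier is 13.9 kcal/mol at B3LYP-D3(BJ)/def2-SVP and 16.5 kcal/mol at B3LYP-D3(BJ)/def2-TZVP: it moves by +2.6 kcal/mol. That move has a median of +3.1 kcal/mol in its class (50 steps computed alike) and runs from +1.8 kcal/mol to +4.0 kcal/mol in eight of ten: this step lies inside that span. The barrier at B3LYP-D3(BJ)/def2-TZVP of a next step computed alike is estimated by its barrier at B3LYP-D3(BJ)/def2-SVP with the class's median added, give or take 1.3 kcal/mol: eight of ten or more of the counted steps lay inside. This step's own barriers, 13.9 kcal/mol at B3LYP-D3(BJ)/def2-SVP and 16.5 kcal/mol at B3LYP-D3(BJ)/def2-TZVP, differ by 2.6 kcal/mol; adding the median gives 17.0 kcal/mol and leaves 0.5 kcal/mol: within the allowance. This step is itself among the 50 steps counted.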